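Which bonds change in this step, and what barrier does the calculation find for it?

Let us read the structures as drawn, beginning with the groups at the reacting atoms: `COc1ccc([C-:7]([CH:4]=[CH2:8])[N+:9]#[C:1]C)cc1>>COc1ccc([C:7]2=[CH:4][CH2:8][C:1](C)=[N:9]2)cc1`. As drawn, from left to right, this step is a 1,5-electrocyclisation of a C-vinyl nitrile ylide.

The reactant, `[CH2:8]=[CH:4][C-:7]([N+:9]#[C:1]C)c1ccc(OC)cc1`, holds an open chain of five atoms that runs C8, C4, C7, N9, C1. C7 sits in the middle of this chain and carries the formal negative charge. It bears three groups: the vinyl group through C4, the nitrogen N9, and a benzene ring with a methoxy group para to C7. N9 carries the formal positive charge and is triply bonded to C1. C1 stands at one end of the chain, bears a methyl group and has no hydrogen. C8 stands at the other end as the methylene end of the vinyl group, with two hydrogens, and C4 next to it bears one hydrogen.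

Now the changes. The new bond C1-C8 forms between the two chain ends. C4-C8, a double bond in the reactant, drops to a single bond. C7-C4, a single bond in the reactant, rises to a double bond. C1-N9 is triple in the reactant and double in the product. C7-N9 is drawn as a single bond on both sides. The product, `COc1ccc([C:7]2=[CH:4][CH2:8][C:1](C)=[N:9]2)cc1`, is a neutral five-membered ring with the aryl group on C7, the methyl group on C1 and a ring methylene at C8.

Barriers from the reactant at its lowest located minimum, in electronic energy, in the gas phase, on geometries optimised at B3LYP-D3(BJ)/def2-SVP. This step's barrier is 12.1 kcal/mol at B3LYP/def2-SVP and 11.3 kcal/mol at B3LYP-D3(BJ)/def2-SVP: it moves by -0.8 kcal/mol. Its class, 66 steps computed alike, has a median of -0.8 kcal/mol for that change, with eight of ten from -1.5 kcal/mol to -0.2 kcal/mol: this step lies inside that span. A next step of this class computed alike: its barrier at B3LYP/def2-SVP plus the class's median, give or take 0.7 kcal/mol, is what to expect at B3LYP-D3(BJ)/def2-SVP: it held in eight of ten or more of these steps. On this step itself 12.1 kcal/mol with the median added gives 11.3 kcal/mol, 0.0 kcal/mol from the 11.3 kcal/mol at B3LYP-D3(BJ)/def2-SVP: within that allowance; without the median added the miss is 0.8 kcal/mol; this step is itself among the 66 steps counted.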